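We start with the ring of six reacting atoms in which the bonds change, and we put its two sources on the board: `FC(F)(F)[C:5]([CH:6]=[CH2:2])=[CH2:7]` and `FC[CH:9]=[O:1]`. Four of the ring atoms are the carbons C7, C5, C6 and C2, a chain with the trifluoromethyl group on C5. The other two are C9, which carries the fluoromethyl group, and O1, its doubly bonded oxygen. The chain has two ends, C7 and C2, and the carbonyl has two ends, C9 and O1, and that is where the fork lies.

Let us write out one path in full: `FC(F)(F)[C:5]([CH:6]=[CH2:2])=[CH2:7].FC[CH:9]=[O:1]>>FC[C@H:9]1[CH2:7][C:5](C(F)(F)F)=[CH:6][CH2:2][O:1]1`. Here C7-C9 forms and C2-O1 forms, and the product is `FC[C@H:9]1[CH2:7][C:5](C(F)(F)F)=[CH:6][CH2:2][O:1]1`. This pairing is called meta, and this path is the exo meta path. The endo meta path makes the same two bonds and ends in `FC[C@@H:9]1[CH2:7][C:5](C(F)(F)F)=[CH:6][CH2:2][O:1]1`. In the para pairing the ends swap partners: C2-C9 forms and C7-O1 forms, giving `FC[C@@H:9]1[CH2:2][CH:6]=[C:5](C(F)(F)F)[CH2:7][O:1]1` on the exo para path and `FC[C@H:9]1[CH2:2][CH:6]=[C:5](C(F)(F)F)[CH2:7][O:1]1` on the endo para path. Within each pairing the two drawn products differ only in the configuration at C9: they are mirror images, and each path gives both, so the hand drawn is arbitrary. On each of the four paths two bonds form, C9-O1 drops to a single bond, C5-C6 rises to a double bond, and C7-C5 and C6-C2 drop to single bonds.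

Three questions stand open. How far have the new bonds come at each transition state? How high is each barrier? How evenly do the two new bonds form at each saddle point?

We read progress from bond orders, and the bond orders are of Wiberg's kind, in the IAO basis, at B3LYP-D3(BJ)/def2-SVP. We take the paths one at a time. Starting with the exo meta path, C7-C9 stands at 44% of its change in bond order at the transition state of the exo meta path, and C2-O1 stands at 34% of its change in bond order. On average the two forming bonds stand at 39% of their change in bond order. Turning to the endo para path, C2-C9 stands at 44% of its change in bond order at the transition state of the endo para path, and C7-O1 stands at 38% of its change in bond order. On average the two forming bonds stand at 41% of their change in bond order. The exo para path comes next: C2-C9 stands at 44% of its change in bond order at the transition state of the exo para path, and C7-O1 stands at 37% of its change in bond order. On average the two forming bonds stand at 40% of their change in bond order. Then we go to the endo meta path: C7-C9 stands at 45% of its change in bond order at the transition state of the endo meta path, and C2-O1 stands at 36% of its change in bond order. On average the two forming bonds stand at 41% of their change in bond order.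

With the four saddle points on the board, we need their heights. Here the level is ωB97M-V/def2-TZVP//B3LYP-D3(BJ)/def2-SVP in the gas phase, energies are told in electronic energy and a barrier is measured from the separated molecules, save where something else is named. Setting the four side by side, in rising order of the barrier in electronic energy above the separated molecules at ωB97M-V/def2-TZVP//B3LYP-D3(BJ)/def2-SVP in the gas phase: the endo para path, 20.6 kcal/mol; the endo meta path, 22.2 kcal/mol, and the exo para path, 22.7 kcal/mol, about the same; the exo meta path, 23.8 kcal/mol.

Now we put the two endo paths next to each other: the endo para path is favoured over the endo meta path, of the paths computed, and the barrier in electronic energy above the separated molecules at ωB97M-V/def2-TZVP//B3LYP-D3(BJ)/def2-SVP in the gas phase of the endo para path lies 1.6 kcal/mol below that of the endo meta path. For the para pairing, the barrier in electronic energy above the separated molecules at ωB97M-V/def2-TZVP//B3LYP-D3(BJ)/def2-SVP in the gas phase of the endo para path lies 2.1 kcal/mol below that of the exo para path. Over the series the barriers span a range of 3.2 kcal/mol between the lowest and the highest value of the barrier in electronic energy above the separated molecules at ωB97M-V/def2-TZVP//B3LYP-D3(BJ)/def2-SVP in the gas phase in the series.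

Now the reaction energies. In rising order of the reaction energy in electronic energy between the separate, relaxed molecules of the two sides at ωB97M-V/def2-TZVP//B3LYP-D3(BJ)/def2-SVP in the gas phase: the endo meta path, -33.0 kcal/mol, and the exo meta path, -33.0 kcal/mol, and the endo para path, -32.2 kcal/mol, and the exo para path, -32.2 kcal/mol, about the same.

Where does each saddle point stand along its path, and how evenly do its two bonds form? The transition state of the exo meta path is early, with a synchronicity of 0.88 at the transition state of the exo meta path. The transition state of the endo para path is central, with a synchronicity of 0.92 at the transition state of the endo para path. The transition state of the exo para path is central, with a synchronicity of 0.92 at the transition state of the exo para path. The transition state of the endo meta path is central, with a synchronicity of 0.89 at the transition state of the endo meta path.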